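The reactant is `C[C@@](N)(C=O)N=C=O`, with labels `C[C@:4](N)([N:8]=[C:2]=O)[CH:6]=O`. Its central carbon C4 bears four groups: a methyl group, an amino group, the formyl group with carbon C6, and an isocyanate group attached by its nitrogen N8. The isocyanate carbon C2 sits between N8 and an oxygen.

Which bonds have to change? The product is `C/[C:4](N)=[N:8]/[C:2](=O)[CH:6]=O`. There the formyl carbon is bonded to C2. So C4-C6 breaks and C6-C2 forms. In the drawn structures C4-N8 rises to a double bond, and N8-C2 drops to a single bond. The four reacting atoms C4, N8, C2 and C6 make up a ring of four at the saddle point.

What would one expect from the structures alone? The forecaster pictured a shift of the formyl group in which C6 would be bound partly to C4 and partly to C2. It reasoned that the amino group and N8 would feed electron density into C4 while the formyl group leaves. It thought that C2 would be a willing acceptor for the migrating carbon. The forecaster judged that C6 would bond to C2 readily, so the new bond should be the shorter of the two and should have come further than the breaking one. On the energy, the forecaster argued that a strong carbon-carbon single bond would have to stretch before the new one could pay for it. It held that the amino group and the isocyanate carbon should ease that cost, so the barrier should be neither trivial nor prohibitive.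

How long are the two bonds at the saddle point? The calculation finds that C6-C2 at the transition state, 2.00 Å, is shorter than C4-C6, 2.20 Å. For the forming bond, the blind forecast of 1.95 Å for C6-C2 at the transition state came out 0.05 Å too short, which counts as a hit. For the breaking bond, the forecast of 2.10 Å for C4-C6 came out 0.10 Å too short, which counts as a hit.

How far has each bond come? A word on terms: by bond order is meant the Wiberg bond order in the IAO basis, by charge the IAO charge, at B3LYP-D3(BJ)/def2-SVP on the data set's geometries. The calculation gives a bond order of 0.37 for C6-C2 at the transition state and a bond order of 0.26 for C4-C6. As shares of the whole change, C6-C2 has made 42% of its change in bond order, and C4-C6 has made 73% of its change in bond order. The blind forecast that C6-C2 would be further along than C4-C6 at the transition state has the numbers leaning against it: they put C4-C6 ahead, though not by enough on every measure for a firm call.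

What of the two bonds in the ring that stay in place? The calculation gives a bond order of 1.03 for C4-N8 at the transition state and a bond order of 1.55 for N8-C2.

Where does the charge sit on the carbons of the ring? The calculation gives C6 with a charge of 0.06 e, C4 with a charge of 0.34 e and C2 with a charge of 0.44 e.

Which side does the saddle point look like? By the calculation, the two forming and breaking bonds have made 57% of their change in bond order on average, and the saddle point is central.

How high is the barrier? On the convention: what follows is electronic energy at B3LYP-D3/TZVP in the gas phase wherever nothing else is named, with each barrier counted from the reactant as the data set optimised it on its own. The energies are the RGD1 data set's own, at B3LYP-D3/TZVP; the set assigned the saddle point to this reaction with a trained classifier and reports no path followed from it at a DFT level; bond orders and charges are ours, at B3LYP-D3(BJ)/def2-SVP on the data set's geometries. The calculation gives a barrier of 56.0 kcal/mol in electronic energy at B3LYP-D3/TZVP in the gas phase (above the reactant as the data set optimised it on its own). Against this number, the blind forecast of 26.0 kcal/mol for the barrier in electronic energy at B3LYP-D3/TZVP in the gas phase (above the reactant as the data set optimised it on its own) came out 30.0 kcal/mol too low.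

How do the two sides compare? The calculation gives a reaction energy of -0.3 kcal/mol in electronic energy at B3LYP-D3/TZVP in the gas phase (between the molecules of the two sides, each as the data set optimised it on its own). For the way back it gives a reverse barrier of 56.3 kcal/mol in electronic energy at B3LYP-D3/TZVP in the gas phase (above the product as the data set optimised it on its own).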